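Two bonds have to be made and one has to be broken, and we write them on the board with the reaction itself: `c1cc([C:8]#[CH:3])co1.C1CO[BH:2]O1>>c1cc([C:8](=[CH2:3])[B:2]2OCCO2)co1`. C8-B2 forms, C3-H2 forms, and B2-H2 breaks. The step drawn here, read from left to right, is a hydroboration of an alkyne by a free monomeric borane, boron and hydrogen adding to one side over four centres.

Let us look at the drawing slowly. On the left, C8 carries the furan ring and is joined by a triple bond to C3, the terminal carbon with its own hydrogen. B2 carries H2 and two ring oxygens. On the right, B2 stands on C8, C3 holds two hydrogens, and C8-C3 is drawn as a double bond. The furan ring and the ring around boron are drawn alike on both sides.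

So how high is the saddle point between these two ends? And when we say "the barrier", which number do we mean? One saddle point can be quoted in several kinds of energy, and we take them one at a time. Does each kind move the number, and which way? What does the standard state do to it? And where does the step end?

We fix our convention now: energies are given in electronic energy at ωB97M-V/def2-TZVP//B3LYP-D3(BJ)/def2-SVP in the gas phase and a barrier is counted from the separated molecules, unless something else is named. The saddle point starts us off with a 33.7 kcal/mol barrier at ωB97M-V/def2-TZVP//B3LYP-D3(BJ)/def2-SVP in the gas phase, in electronic energy, above the separated molecules.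

Next we bring in the zero-point energy, and the board shows a 33.8 kcal/mol barrier at ωB97M-V/def2-TZVP//B3LYP-D3(BJ)/def2-SVP in the gas phase, in electronic energy with zero-point energy, above the separated molecules. At B3LYP-D3(BJ)/def2-SVP in the gas phase, electronic energy with zero-point energy in place of electronic energy moves the barrier, counted from the separated molecules, by 0.1 kcal/mol: the two values count as about the same.

Enthalpy is the next line, with a 33.3 kcal/mol barrier at ωB97M-V/def2-TZVP//B3LYP-D3(BJ)/def2-SVP in the gas phase, in enthalpy, above the separated molecules. At B3LYP-D3(BJ)/def2-SVP in the gas phase, enthalpy in place of electronic energy moves the barrier, counted from the separated molecules, by 0.4 kcal/mol: the two values count as about the same.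

Now we turn to free energy, where the calculation places a 46.2 kcal/mol barrier at ωB97M-V/def2-TZVP//B3LYP-D3(BJ)/def2-SVP in the gas phase, in free energy (harmonic, 1 atm), above the separated molecules. At B3LYP-D3(BJ)/def2-SVP in the gas phase, free energy (harmonic, 1 atm) in place of electronic energy raises the barrier, counted from the separated molecules, by 12.5 kcal/mol.

We keep free energy and treat the low modes after Grimme, and we write down a 46.6 kcal/mol barrier at ωB97M-V/def2-TZVP//B3LYP-D3(BJ)/def2-SVP in the gas phase, in free energy (low modes after Grimme, 1 atm), above the separated molecules. At B3LYP-D3(BJ)/def2-SVP in the gas phase, free energy (low modes after Grimme, 1 atm) in place of electronic energy raises the barrier, counted from the separated molecules, by 12.9 kcal/mol.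

A standard state for dissolved molecules is the fixed reference concentration at which each species is taken to stand when its free energy is counted.

On that footing the saddle point carries a 44.4 kcal/mol barrier at ωB97M-V/def2-TZVP//B3LYP-D3(BJ)/def2-SVP in the gas phase, in free energy (harmonic, 1 M), above the separated molecules. With the low modes after Grimme it carries a 44.7 kcal/mol barrier at ωB97M-V/def2-TZVP//B3LYP-D3(BJ)/def2-SVP in the gas phase, in free energy (low modes after Grimme, 1 M), above the separated molecules.

Where does the step lead? The step has a reaction energy of -43.7 kcal/mol at ωB97M-V/def2-TZVP//B3LYP-D3(BJ)/def2-SVP in the gas phase, in electronic energy, between the minima at the two ends of the path. It also has a reaction energy of -45.0 kcal/mol at B3LYP-D3(BJ)/def2-SVP in the gas phase, in electronic energy, between the minima at the two ends of the path.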